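In `c1cc(-c2cc[n:8][c:5]([N:2]=[N+:3]=[N-:7])c2)co1>>c1cc(-c2cc[n:8]3[n:7][n:3][n:2][c:5]3c2)co1`, the groups at the reacting atoms can be read off the left-hand side: a pyridine ring carries an azide group on C5, and the ring nitrogen N8 is the direct neighbour of C5. As drawn, from left to right, this step is an azide-tetrazole ring closure.

The reactant is a pyridine with two substituents. The azide chain runs from C5 through N2 and N3 to the terminal N7. As drawn, N3 carries a formal positive charge and N7 a formal negative charge, while N2 is bonded to C5 and N3. N8 has two ring neighbours, C5 and a ring carbon bearing hydrogen, and it carries no substituent and no hydrogen of its own. The second substituent is a furan ring on the pyridine carbon para to N8. This furan is joined through a ring carbon that has no bond to the furan oxygen, and it holds none of the reacting atoms.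

In this step the terminal nitrogen N7 bonds to the ring nitrogen: N8-N7 forms. C5-N2, a single bond in the azide as drawn, gains double-bond character. N3-N7, the end bond of the azide chain, becomes a bond within a ring. The product `c1cc(-c2cc[n:8]3[n:7][n:3][n:2][c:5]3c2)co1` holds a new five-membered ring, a tetrazole, fused to the pyridine ring. N8 now bears three bonds, to N7, to C5 and to its ring carbon, and the formal charges of the azide are absent.

Electronic energies in the gas phase, barriers from the reactant at its lowest located minimum; both levels on geometries from B3LYP-D3(BJ)/def2-SVP. 21.1 kcal/mol at B3LYP/def2-SVP, 20.4 kcal/mol at B3LYP-D3(BJ)/def2-SVP: this step's barrier moves by -0.7 kcal/mol between the two. The 355 steps of its class computed alike show -0.6 kcal/mol in the median for that change, eight of ten between -1.0 kcal/mol and -0.5 kcal/mol: this step lies inside that span. The barrier at B3LYP/def2-SVP with the class's median added came within 0.4 kcal/mol of the barrier at B3LYP-D3(BJ)/def2-SVP in eight of ten or more of these steps: allow for as much on a next step of the class. For this step too the sum came within the allowance: 20.5 kcal/mol, 0.1 kcal/mol from its barrier at B3LYP-D3(BJ)/def2-SVP.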